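On seeing `[H]/[N:6]=[C:4](/C)[O:9][CH:7]=[O:2]`, the forecaster thought of a fragmentation in which the formyl group would leave as `[C-:7]#[O+:2]` and the remainder would become `C[C:4]([NH2:6])=[O:9]`. What must happen can be read off the drawing. H7 sits on the formyl carbon C7 and ends on the nitrogen N6. C7 is tied to the rest of the molecule through O9 alone. The whole change, with its labels, is `[H]/[N:6]=[C:4](/C)[O:9][CH:7]=[O:2]>>[O+:2]#[C-:7].C[C:4]([NH2:6])=[O:9]`.

What would the path of the hydrogen look like? The forecaster reasoned that H7, C7, O9, C4 and N6 would close a ring of five atoms. It reasoned that such a ring should be tighter than the wider arrangement of a retro-ene step, so that the angle at the migrating hydrogen would be compressed.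

How high would the climb be? The forecaster argued that the bond from the formyl carbon to its hydrogen should be hard to break and that the small fragment should be a reluctant leaving group. Against this the forecaster assumed that the lone pair on nitrogen and the change from imidate to amide would help, so that the barrier should stay below that of a three-centre loss of the same fragment from a simple formate.

Where would the atoms stand at the top? The forecaster pictured the hydrogen roughly midway between its two partners. It thought that the link from O9 to C7 would be stretched and still in place, since the release of the fragment should trail the motion of the hydrogen. With both coordinates partly advanced, the forecaster judged that the transition state would be central.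

Now the optimised structures, beginning with the hydrogen. The bond that H7 gives up is C7-H7 measuring 1.11 Å at the reactant end of the path, and the saddle point has C7-H7 measuring 1.33 Å at the transition state. On the receiving side the saddle point shows N6-H7 measuring 1.43 Å, on the way to N6-H7 measuring 1.01 Å at the product end of the path. For this distance, the blind forecast of 1.30 Å for N6-H7 at the transition state is 0.13 Å shorter than the calculated value and counts as a hit.

The next question is the link that holds the formyl carbon. The path starts from O9-C7 measuring 1.36 Å at the reactant end of the path, and at the top the calculation finds O9-C7 measuring 1.90 Å at the transition state. The forecast of 1.80 Å for O9-C7 is 0.10 Å shorter than the calculated value and counts as a hit.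

How far has each bond come? A convention is needed here: bond orders are Wiberg bond orders in the IAO basis and charges are IAO charges, at B3LYP-D3(BJ)/def2-SVP. In these terms N6-H7 stands at 35% of its change in bond order at the transition state, and C7-H7 stands at 38% of its change in bond order. For the third bond, O9-C7 stands at 61% of its change in bond order. The forecaster's guess that the release of the fragment would trail the motion of the hydrogen therefore does not hold. The two bonds at C7 can be set side by side: the bond order of O9-C7 at the transition state, 0.42, is smaller than that of C7-H7, 0.55. The bonds around C4 respond as well, with C4-N6 with a bond order of 1.39 at the transition state and C4-O9 with a bond order of 1.42, while outside the ring stands C7-O2 with a bond order of 2.28.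

Does the change come in separate phases? According to the computed path, along the path the bonds change in one stage. As a summary figure, on average the three forming and breaking bonds stand at 45% of their change in bond order at the transition state. On the position of the saddle point, the blind forecast that the transition state would be central holds: this is a central transition state.

There remains the energy. Its convention comes once: energies are given in electronic energy at ωB97M-V/def2-TZVP//B3LYP-D3(BJ)/def2-SVP in the gas phase, unless something else is named, and a barrier is counted from the minimum at the reactant end of the path. The products lie at a reaction energy of -15.1 kcal/mol in electronic energy between the minima at the two ends of the path at ωB97M-V/def2-TZVP//B3LYP-D3(BJ)/def2-SVP in the gas phase. Two other functionals give the height of the saddle point as a barrier in electronic energy above the minimum at the reactant end of the path at B3LYP-D3(BJ)/def2-SVP in the gas phase that comes to 45.3 kcal/mol, and as a barrier in electronic energy above the minimum at the reactant end of the path at M06-2X/def2-TZVP//B3LYP-D3(BJ)/def2-SVP in the gas phase that comes to 47.4 kcal/mol. The reference value is a barrier in electronic energy above the minimum at the reactant end of the path at ωB97M-V/def2-TZVP//B3LYP-D3(BJ)/def2-SVP in the gas phase that comes to 45.0 kcal/mol. Set against that number, the blind forecast of 42.0 kcal/mol for the barrier in electronic energy above the minimum at the reactant end of the path at ωB97M-V/def2-TZVP//B3LYP-D3(BJ)/def2-SVP in the gas phase lies 3.0 kcal/mol under the calculated value.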